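`[O:8]=[CH:1][O-:5].FC(F)(F)[CH2:6][Br:4]`

The forecaster thought at once of a substitution at a saturated carbon, with O5 approaching C6 opposite the bromine. It reasoned that the carboxylate oxygen shares its negative charge with O8, and it judged the nucleophile weak on that ground. The forecaster pictured C6 as an open primary carbon, but it argued that the neighbouring trifluoromethyl group would make the carbon-bromine bond costlier to stretch and would slow the attack. Bromide was thought to leave readily. From this the forecaster expected a barrier to match a reluctant substitution. It reasoned that the new carbon-oxygen bond would have to develop before bromide could depart, and it guessed a stretched carbon-bromine distance and a still open oxygen-carbon distance. Weighing both, the forecaster concluded that the transition state would be central.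

What has to be known before any of this can be tested? To begin with, who is who: partner A is `[O:8]=[CH:1][O-:5]`, which bears C1, O5 and O8, and partner B is `FC(F)(F)[CH2:6][Br:4]`, which bears Br4 and C6. As drawn, O5-C6 forms and C6-Br4 breaks, and nothing else in the skeleton is rearranged.

How long are the two bonds at the saddle point? The new bond needs an end value to be read against, and the optimised product has O5-C6 at 1.43 Å at the product end of the path. At the saddle point the calculation finds O5-C6 at 2.09 Å at the transition state. On that distance, the forecast of 2.05 Å for O5-C6 is 0.04 Å shorter than the calculated value and counts as a hit.

And the bond to bromine? It starts with C6-Br4 at 1.95 Å at the reactant end of the path. The optimised saddle point has C6-Br4 at 2.43 Å at the transition state. The forecast of 2.45 Å for C6-Br4 is 0.02 Å longer than the calculated value and counts as a hit.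

Lengths alone do not say how much bonding is left, and a bond order needs a definition: charges are IAO charges and bond orders are Wiberg bond orders in the IAO basis, at B3LYP-D3(BJ)/ma-def2-SVP (with p functions on hydrogen). With that settled, the saddle point shows an O5-C6 bond order of 0.33 at the transition state and a C6-Br4 bond order of 0.53. How far along its own change does that put each bond? Counted bond by bond, O5-C6 stands at 35% of its change in bond order, and C6-Br4 stands at 47% of its change in bond order. For the pair, on average the two forming and breaking bonds stand at 41% of their change in bond order. Where the saddle point lies between the two ends of the path is the next question: the blind forecast that the transition state would be central holds: the transition state is central.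

Where does the negative charge sit meanwhile? On bromine the computed charges are -0.06 e on Br4 at the reactant end of the path and -0.54 e on Br4 at the transition state. On the attacking oxygen they are -0.71 e on O5 at the reactant end of the path and -0.55 e on O5 at the transition state.

What remains is the height of the climb, and a height means nothing until its convention is fixed: barriers are counted from the complex of the two partners; the geometries were optimised in that medium too; unless something else is named they are given in electronic energy, in a conductor-like polarizable continuum model of acetonitrile, at ωB97M-V/def2-TZVP//B3LYP-D3(BJ)/ma-def2-SVP (with p functions on hydrogen). What does it cost to bring each partner into its shape at the saddle point? Here the electronic distortion energy of partner B at B3LYP-D3(BJ)/ma-def2-SVP (with p functions on hydrogen) in a conductor-like polarizable continuum model of acetonitrile, 27.4 kcal/mol, is larger than that of partner A, 0.5 kcal/mol. Set against that cost is an electronic interaction energy of -10.6 kcal/mol between the two distorted partners at the transition state at B3LYP-D3(BJ)/ma-def2-SVP (with p functions on hydrogen) in a conductor-like polarizable continuum model of acetonitrile. Between the minima, the path ends with a reaction energy of -20.2 kcal/mol in electronic energy between the minima at the two ends of the path at ωB97M-V/def2-TZVP//B3LYP-D3(BJ)/ma-def2-SVP (with p functions on hydrogen) in a conductor-like polarizable continuum model of acetonitrile. The climb itself comes out as a barrier of 23.2 kcal/mol in electronic energy above the complex of the two partners at ωB97M-V/def2-TZVP//B3LYP-D3(BJ)/ma-def2-SVP (with p functions on hydrogen) in a conductor-like polarizable continuum model of acetonitrile. Regarding this height, the blind forecast of 23.0 kcal/mol for the barrier in electronic energy above the complex of the two partners at ωB97M-V/def2-TZVP//B3LYP-D3(BJ)/ma-def2-SVP (with p functions on hydrogen) in a conductor-like polarizable continuum model of acetonitrile lies 0.2 kcal/mol under the calculated value and counts as a hit.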